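In `F/[C:4]([CH3:8])=[CH:2]/[CH:5]=[O:9]>>F[C:4](=[CH2:8])/[CH:2]=[CH:5]\[OH:9]`, the bond H8-O9 has to be made and the bond H8-C8 has to be broken. The step drawn here, read from left to right, is a [1,5] sigmatropic shift of hydrogen from a methyl group, cis to the carbonyl group, to the oxygen of an enone or enal, giving a dienol. The reactant `[CH3:8]/[C:4](F)=[CH:2]\[CH:5]=[O:9]` has a chain of four carbons, C8, C4, C2 and C5, ending in the carbonyl oxygen O9. C8 is the methyl group, and H8 is one of its three hydrogens. C4 bears fluorine and C8 and is doubly bonded to C2, which carries one hydrogen. C5 carries one hydrogen and is doubly bonded to O9. In the product `[CH2:8]=[C:4](F)/[CH:2]=[CH:5]\[OH:9]`, O9 bears the former H8 as a hydroxyl group and C8 is a methylene end. C8-C4 rises to a double bond and C2-C5 rises to a double bond, on which O9 and C4 stand cis. C4-C2 drops to a single bond, and C5-O9 drops to a single bond. Geometries from B3LYP-D3(BJ)/def2-SVP; on them electronic energies in the gas phase, barriers from the reactant at its lowest located minimum. From B3LYP-D3(BJ)/def2-SVP to B3LYP-D3(BJ)/def2-TZVP this step's barrier goes from 27.6 kcal/mol to 28.2 kcal/mol: by +0.6 kcal/mol. The moves of 225 steps computed alike in its class have the median +1.1 kcal/mol; eight of ten of those steps lie between +0.7 kcal/mol and +1.7 kcal/mol: this step lies under the lower end of that span. On a next step computed alike the B3LYP-D3(BJ)/def2-SVP barrier and the class's median together estimate the barrier that B3LYP-D3(BJ)/def2-TZVP would give, allowance 0.6 kcal/mol: for eight of ten or more of the counted steps the allowance was enough. By themselves this step's two barriers differ by 0.6 kcal/mol; with the median added the sum reads 28.7 kcal/mol and misses by 0.5 kcal/mol: within the allowance; the allowance is the longer of the span's two sides from the median, so a step beyond the end nearer the median can still lie within the allowance. This step is itself among the 225 steps counted.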